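The reaction as drawn is `COc1ccc([CH2:9][C:8]Cl)cc1>>COc1ccc(/[CH:9]=[CH:8]/Cl)cc1`: a benzene ring carrying a methoxy group stands on C9, and a chlorine atom stands on C8. The step drawn here, read from left to right, is a 1,2-shift of hydrogen in a singlet carbene. The reactant, `COc1ccc([CH2:9][C:8]Cl)cc1`, is a neutral molecule with no formal charge on any atom. C8 is the carbene carbon: as drawn it has two bonds, one to C9 and one to chlorine, and it bears no hydrogen. C9 is a methylene carbon with four bonds: to C8, to a ring carbon, to H9 and to a second hydrogen. The methoxy group stands on the ring carbon opposite the one that bears C9, and the ring lies between it and the reacting atoms. The methoxy oxygen, the chlorine and the ring atoms keep their drawn connections in this step. All the bonds that change lie among C9, C8 and H9. H9 is the migrating atom: the H9-C9 bond breaks and the H9-C8 bond forms. C9-C8, a single bond in the reactant, rises to a double bond in the same step. The second hydrogen remains on C9. The product, `COc1ccc(/[CH:9]=[CH:8]/Cl)cc1`, is an isomer of the reactant. New in it are the C9-C8 double bond and the H9-C8 bond: C9 now bears the ring and one hydrogen, C8 bears chlorine and the former H9, and as drawn the ring and the chlorine stand on opposite sides of the double bond. Gas phase, electronic energies, barriers from the reactant at its lowest located minimum; the geometries come from B3LYP-D3(BJ)/def2-SVP. At B3LYP/def2-SVP this step's barrier is 6.0 kcal/mol, at B3LYP-D3(BJ)/def2-SVP 7.3 kcal/mol: a move by +1.3 kcal/mol. The class's own record, 117 steps computed alike: a median move of +0.3 kcal/mol, eight of ten from 0.0 kcal/mol to +1.3 kcal/mol: this step lies at the upper edge of that span. Between B3LYP/def2-SVP and B3LYP-D3(BJ)/def2-SVP the class's median move is small, +0.3 kcal/mol: on a next step of this class computed alike it is the allowance that counts: 1.0 kcal/mol around the barrier at B3LYP/def2-SVP with the median added, as in eight of ten or more of these steps. For this step the sum is 6.3 kcal/mol and the barrier at B3LYP-D3(BJ)/def2-SVP 7.3 kcal/mol: 1.0 kcal/mol apart, within the allowance; with nothing added the two barriers lie 1.3 kcal/mol apart; this step is itself among the 117 steps counted.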